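`CC(C)(C)[O:7][C:2](=O)[N:6]1[CH2:1][CH2:5][N:4]([C:9](N/N=C/c2ccccc2O)=[S:3])[CH2:8][CH2:10]1`

A piperazine ring and a benzene ring form the cyclic parts of this molecule, joined by a chain that runs from the ring nitrogen N4 through the thiocarbonyl carbon C9 and a hydrazone unit: `CC(C)(C)[O:7][C:2](=O)[N:6]1[CH2:1][CH2:5][N:4]([C:9](N/N=C/c2ccccc2O)=[S:3])[CH2:8][CH2:10]1`. The step is a piperazine ring moving out of its chair. The atoms C10, C8, N4, C5, C1 and N6 carry the motion, in that order around the ring. The neural network potential OrbMol v2 provided energies and coordinates. Both ring nitrogens bear groups beside the folding part. N6 is bonded to the carbamate carbon C2, which holds a carbonyl oxygen and O7 with its tert-butyl group. N4 is bonded to C9, which holds the sulfur S3 and the hydrazone chain. The benzene ring lies at the far end of that chain, with a hydroxyl group on the ring carbon beside the point of attachment. Every bond stays intact, and start and end share one connectivity. Into what form does the ring fold? Does N4 keep its trigonal geometry along the way? How far does the thiocarbonyl group tilt about N4-C9, and how far does the carbamate group turn about C2-N6? What does the fold cost in energy, and does either end lie lower? The ring starts as a chair and ends as a boat-like form. The total of the bond angles around N4 moves from about 360° through 359° in the transition state to about 360°. The tilt about N4-C9, counted from flat, measures about 10° in the transition state, and the twist about C2-N6 (zero when flat) is about 15° at the saddle. Gas-phase electronic energy is meant, measured from the first minimum, if nothing else is said. Leaving the chair takes a barrier of 5.1 kcal/mol in electronic energy. A single initial conformer underlies the barrier. With thermal terms included, the same step carries 5.8 kcal/mol as the free energy of activation at 298 K (low modes after Grimme). The potential was built to copy ωB97M-V in def2-TZVPD. End minus start is 0.5 kcal/mol in electronic energy, too little to call one the lower. In free energy at 298 K, the end minus the start is 0.2 kcal/mol. This is the first leg of a ring inversion; the way on to the other chair was not computed.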